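The bonds to make and the bonds to give up can all be read from the drawing: `C1C[N+:3]([O-:8])=[CH:5]C1.C/[CH:4]=[N:6]/C>>C[C@@H:4]1[C@@H:5]2CCC[N:3]2[O:8][N:6]1C`. As drawn, from left to right, this step is a 1,3-dipolar cycloaddition of a nitrone to an imine. This way round is one of two ways in which these two partners could add; calculation alone does not settle which way such partners take in an experiment. Two bonds form, C5-C4 and O8-N6. C5-N3 drops to a single bond, and C4-N6 drops to a single bond. No bond is lost outright. The left side holds two separate molecules. The nitrone is a ring of five atoms, made up of N3, C5 and three methylene carbons, with O8 attached to N3 outside the ring. N3 bears the formal plus charge and O8 the formal minus charge. In this molecule the reacting carbon C5 carries one hydrogen. The imine is a small open chain with no ring. Its carbon C4 carries one hydrogen and a methyl group, its nitrogen N6 carries a methyl group, and the two methyl groups are drawn trans across C4-N6. The right side holds one neutral molecule with two rings of five atoms that share the C5-N3 bond. The new ring runs through C4, C5, N3, O8 and N6, which puts O8 between two nitrogens. C4 and C5 are stereocentres in the product, each drawn with a defined configuration. Both reaction energies are differences between the separate, relaxed molecules of the two sides, product side less reactant side; in this class two molecules become one; the geometries, the harmonic frequencies and the energies all come from one level, B3LYP-D3(BJ)/def2-SVP in the gas phase; each species counts as an ideal gas at 1 atm, 298.15 K. The correction of this step is +17.8 kcal/mol: its reaction energy is 5.1 kcal/mol in electronic energy and 22.9 kcal/mol in free energy. +14.9 kcal/mol is the entropy term by itself: two freely moving molecules have become one, which trades translation and rotation for vibration; zero-point energy and thermal enthalpy make up the other +2.9 kcal/mol of the correction. Taking every class together, over 22,021 computed steps in which two molecules become one, none larger than 28 non-hydrogen atoms, around a median of +18.1 kcal/mol, four in five of the corrections lie from +16.1 kcal/mol to +19.7 kcal/mol; without a class to go by, the estimate is the electronic reaction energy plus 18.1 kcal/mol, give or take 2.0 kcal/mol. That margin comes from the classes counted, most of them cycloadditions, and does not hold for every class: many steps that join two molecules add only about 15 kcal/mol. Set apart as this class, 73 counted steps show a median correction of +17.6 kcal/mol, with +17.0 kcal/mol to +18.6 kcal/mol for four in five; the step told here stands inside that range. The reaction energy in free energy of a further step of this class is estimated by its electronic reaction energy plus 17.6 kcal/mol, the margin being 1.0 kcal/mol, as far as that range reaches from the median; both margins are on the correction between the two kinds of energy, neither on the level's own error. Here the rule by the count of molecules yields 23.2 kcal/mol and the calculation 22.9 kcal/mol: a gap of 0.3 kcal/mol, inside that rule's margin of 2.0 kcal/mol. By the class's median, 5.1 kcal/mol plus 17.6 kcal/mol, the estimate for this step is 22.7 kcal/mol: a gap of 0.2 kcal/mol to the computed 22.9 kcal/mol, inside the class's margin of 1.0 kcal/mol; of the two the class's rule lands nearer.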